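`[CH3:8][OH:4].COC[C:9](c1ccccc1Cl)=[O:7]>>[CH2:8]=[O:4].COC[C@@H:9](c1ccccc1Cl)[OH:7]`

`[CH3:8][OH:4].COC[C:9](CC(C)C)=[O:7]>>[CH2:8]=[O:4].COC[C@H:9](CC(C)C)[OH:7]`

Read from left to right, both reactions drawn here are of one class: each is an uncatalysed transfer of two hydrogens from an alcohol to a carbonyl group.

The single change between the two structures is the group on C9: a 2-chlorophenyl ring in the 2-chlorophenyl member, an isobutyl chain in the isobutyl member. C9 is the carbonyl carbon of the ketone and gains a bond in the reaction, so the changed group sits directly on a reacting atom. In the 2-chlorophenyl member, a ring carbon is joined to C9 and the chlorine stands on the neighbouring ring carbon. In the isobutyl member, a methylene carbon is joined to C9 and carries a branching carbon with two methyl groups. The other substituent on C9, a methoxymethyl group, is the same in both ketones. The partner in both reactions is methanol, with C8 as its carbon and O4 as its oxygen. H8 passes from C8 to C9 and H4 passes from O4 to O7: the H8-C9 and H4-O7 bonds form, and the H8-C8 and O4-H4 bonds break. C8-O4 rises to a double bond and C9-O7 drops to a single bond. The products are formaldehyde and a secondary alcohol, drawn as a single enantiomer at C9.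

No lower barrier is named where the two lie within 1.0 kcal/mol; for either member a barrier is the height above the separated molecules; one set of geometries, from B3LYP-D3(BJ)/def2-SVP, serves both kinds of energy, and the harmonic frequencies come from there too; every barrier below is computed at B3LYP-D3(BJ)/def2-SVP in the gas phase; for the free energies every molecule counts as an ideal gas at 1 atm and 298.15 K; from two separated molecules a barrier in free energy also counts the free motion that is lost when the two move as one at the saddle point, which the electronic energy leaves out.

In electronic energy, the 2-chlorophenyl member has a barrier of 22.4 kcal/mol and the isobutyl member one of 22.3 kcal/mol; at 0.1 kcal/mol apart the two are too close to call.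

In free energy the barrier is 31.1 kcal/mol for the 2-chlorophenyl member and 32.2 kcal/mol for the isobutyl member, a gap of 1.1 kcal/mol with the 2-chlorophenyl member as the lower.

Going from electronic energy to free energy, the barrier of the 2-chlorophenyl member moves by +8.7 kcal/mol, that of the isobutyl member by +9.9 kcal/mol; with its sign, as the isobutyl member's barrier less the 2-chlorophenyl member's, the gap reads -0.1 kcal/mol and then +1.1 kcal/mol: a move of 1.2 kcal/mol.

Taking the counted pairs of the class together, 250 pairs of 226 reactions, the same change of the kind of energy moves a barrier by 9.8 kcal/mol in the median and a pair's gap by 0.5 kcal/mol, sizes without sign; eight of ten gaps move by 0.9 kcal/mol or less; where the gap is called in electronic energy, in 136 pairs, the order holds in free energy in 110, turns in none and is too close to call in 26; the count holds this pair too.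

If a further pair of this class is in question, take the gap in electronic energy as the estimate of the gap in free energy, usually to within 0.9 kcal/mol; a single barrier is another matter: its median move, 9.8 kcal/mol, is at least twice the gap's, 0.5 kcal/mol; none of these numbers says how accurate the harmonic treatment is.

This pair's gap moves by 1.2 kcal/mol, beyond the 0.9 kcal/mol that eight of ten keep; and an order that cannot be called in electronic energy is called in free energy: the lower barrier is the 2-chlorophenyl member's.

How often such an estimate holds was counted on some computed cases of the class; for further cases it may hold less often.

Outside that comparison, on the same geometries, the more reliable ωB97M-V/def2-TZVP gives electronic barriers of 31.4 kcal/mol for the 2-chlorophenyl member and 31.3 kcal/mol for the isobutyl member.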